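In the nitrone `CC/[CH:5]=[N+:1](/C)[O-:9]`, C5 carries an ethyl group and one hydrogen and is joined by a double bond to N1. N1 carries a methyl group and O9, and the formal charges are drawn on neighbouring atoms: positive on N1, negative on O9. The reacting unit of this molecule is therefore the chain of three atoms C5, N1 and O9, with a carbon at one end and an oxygen at the other. In the alkyne `COC[C:3]#[CH:8]`, the triple bond C3-C8 has two unlike ends. C8 is the terminal carbon and carries one hydrogen, whereas C3 carries a methoxymethyl group, whose methylene stands between C3 and the ether oxygen. The ends of the chain and the ends of the triple bond can pair in two ways, and the product as drawn, `CC[C@H:5]1[N:1](C)[O:9][CH:8]=[C:3]1COC`, shows which pairing this step takes: the carbon end of the nitrone meets the substituted alkyne carbon, and the oxygen end meets the terminal carbon. Two bonds form in the same step, C5-C3 and O9-C8. C5-N1 drops to a single bond, and C3-C8 drops to a double bond. The product holds a ring of five atoms, running C5, N1, O9, C8, C3 and back to C5, and it bears no formal charges. Its one ring double bond joins C3, still carrying the methoxymethyl group, to C8, still carrying its hydrogen. C5 now has four unlike neighbours, namely the ethyl group, hydrogen, N1 and C3, and it is drawn as a stereocentre. At the saddle point of this cycloaddition, the reacting atoms form a ring of five atoms.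

Each number in a solvent rests on single points at the gas-phase geometries, in electronic energy at B3LYP-D3(BJ)/def2-SVP, and is set against the gas phase; the barrier is counted from the complex of the two partners; up to 0.5 kcal/mol counts as about the same. The calculation finds a barrier of 15.9 kcal/mol in the gas phase. In acetonitrile the conductor-like model raises the barrier by 1.7 kcal/mol and SMD raises it by 1.5 kcal/mol. In toluene the conductor-like model raises the barrier by 0.9 kcal/mol and SMD raises it by 0.9 kcal/mol. In the conductor-like model the barrier comes out 0.8 kcal/mol higher in acetonitrile than in toluene. By charge is meant the IAO charge. The labelled atoms are C5, N1 and O9 of the nitrone and C3 and C8 of the alkyne, and at them C5-C3 and O9-C8 form, C5-N1 drops to a single bond and C3-C8 drops to a double bond. At the transition state the labelled atoms bear 0.25 e less charge, signs aside, than at the reactant end of the path. Of every 100 steps computed alike whose labelled atoms bear over 0.10 e less charge, signs aside, at the transition state, acetonitrile in the conductor-like model lowers the barrier in 31, leaves it about the same in 36 and raises it in 33: this step is one of the 33 with the higher barrier; in SMD acetonitrile raises this step's barrier.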